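Two groups sit on the five-membered ring in `C1CC1[C:7]1=[CH:6][C@@H:2]([SiH3:3])[CH:9]=[CH:1]1>>C1CC1[C:7]1=[CH:1][C@H:9]([SiH3:3])[CH:2]=[CH:6]1`: on the left a silyl group on C2 and a cyclopropyl group on C7, on the right the silyl group on C9 and the cyclopropyl group on C7. On the left, C2 is the one saturated ring carbon, with C6 and C9 as its ring neighbours. C6 is double-bonded to C7, the carbon with the cyclopropyl group, and C9 is double-bonded to C1. C1 and C7 are joined by a single bond.

What has to change between the two drawings? Si3-C9 forms and Si3-C2 breaks. C2-C6 rises to a double bond, C1-C7 rises to a double bond, C9-C1 drops to a single bond and C7-C6 drops to a single bond. As drawn, from left to right, this step is a [1,5]-sigmatropic shift of a silyl group around a cyclopentadiene ring.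

Where do the structures come from? The saddle point and the minima on both sides were optimised at B3LYP-D3(BJ)/def2-SVP, in gas phase. Every other level here is a single point on those geometries. How high is the barrier at the geometry's own level, what do the single points give for this saddle point, and how far does each stand from that first value?

For the height, barriers are counted from the reactant at its lowest located minimum; unless something else is named they are given in electronic energy, in the gas phase, at B3LYP-D3(BJ)/def2-SVP. The calculation finds a barrier in electronic energy above the reactant at its lowest located minimum at B3LYP-D3(BJ)/def2-SVP in the gas phase that comes to 14.9 kcal/mol.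

What do the single points give? The first of them comes out with a barrier in electronic energy above the reactant at its lowest located minimum at B3LYP/def2-SVP//B3LYP-D3(BJ)/def2-SVP in the gas phase that comes to 15.4 kcal/mol. The second has a barrier in electronic energy above the reactant at its lowest located minimum at B3LYP-D3(BJ)/def2-TZVP//B3LYP-D3(BJ)/def2-SVP in the gas phase that comes to 14.9 kcal/mol. The third brings in another functional and basis set and has a barrier in electronic energy above the reactant at its lowest located minimum at M06-2X/6-311+G(d,p)//B3LYP-D3(BJ)/def2-SVP in the gas phase that comes to 13.3 kcal/mol. The fourth, again with its own functional, has a barrier in electronic energy above the reactant at its lowest located minimum at ωB97X-D/6-311+G(d,p)//B3LYP-D3(BJ)/def2-SVP in the gas phase that comes to 15.4 kcal/mol.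

How far apart do the two sides of the step lie? At the optimised minima the calculation has a 0.6 kcal/mol reaction energy in electronic energy between the separate, relaxed molecules of the two sides at B3LYP-D3(BJ)/def2-SVP in the gas phase. The first two single points carry a 0.6 kcal/mol reaction energy in electronic energy between the separate, relaxed molecules of the two sides at B3LYP/def2-SVP//B3LYP-D3(BJ)/def2-SVP in the gas phase and a 0.6 kcal/mol reaction energy in electronic energy between the separate, relaxed molecules of the two sides at B3LYP-D3(BJ)/def2-TZVP//B3LYP-D3(BJ)/def2-SVP in the gas phase. The remaining two carry a 0.6 kcal/mol reaction energy in electronic energy between the separate, relaxed molecules of the two sides at M06-2X/6-311+G(d,p)//B3LYP-D3(BJ)/def2-SVP in the gas phase and a 0.5 kcal/mol reaction energy in electronic energy between the separate, relaxed molecules of the two sides at ωB97X-D/6-311+G(d,p)//B3LYP-D3(BJ)/def2-SVP in the gas phase.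

How far, then, does each barrier stand from the geometry's own level? For the dispersion term, at B3LYP-D3(BJ)/def2-SVP, in electronic energy, the D3(BJ) dispersion term moves the barrier, counted from the reactant at its lowest located minimum, by 0.4 kcal/mol, which counts as about the same. For the second single point, set against B3LYP-D3(BJ)/def2-SVP, B3LYP-D3(BJ)/def2-TZVP//B3LYP-D3(BJ)/def2-SVP moves the barrier, counted from the reactant at its lowest located minimum, by 0.0 kcal/mol, which counts as about the same, both in electronic energy in the gas phase. For the third, set against B3LYP-D3(BJ)/def2-SVP, M06-2X/6-311+G(d,p)//B3LYP-D3(BJ)/def2-SVP lowers the barrier, counted from the reactant at its lowest located minimum, by 1.6 kcal/mol, both in electronic energy in the gas phase. For the fourth, set against B3LYP-D3(BJ)/def2-SVP, ωB97X-D/6-311+G(d,p)//B3LYP-D3(BJ)/def2-SVP moves the barrier, counted from the reactant at its lowest located minimum, by 0.4 kcal/mol, which counts as about the same, both in electronic energy in the gas phase.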